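What happens to the bonds in `Brc1ccc([CH2:6][OH:4])cc1.C[C:5](C(F)(F)F)=[O:8]>>Brc1ccc([CH:6]=[O:4])cc1.C[C@@H:5](C(F)(F)F)[OH:8]`, and how far does the barrier of this step move between two kinds of calculation?

The bonds to make are H6-C5 and H4-O8, and the bonds to break are H6-C6 and O4-H4. The step drawn here, read from left to right, is an uncatalysed transfer of two hydrogens from an alcohol to a carbonyl group.

Take the molecule on the left first. It is para-bromobenzyl alcohol: a benzene ring carries a bromine atom and, on the carbon opposite, the methylene carbon C6. Beyond the ring, C6 bears the hydrogen H6, a second hydrogen with no label, and the oxygen O4. O4 bears the hydroxyl hydrogen H4. C6 and O4 are joined, so the two hydrogens that leave, H6 and H4, sit on neighbouring atoms.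

The partner is trifluoroacetone, a ketone. Its carbonyl carbon C5 bears a methyl group and a trifluoromethyl group and is double-bonded to O8. Neither C5 nor O8 bears a hydrogen as drawn.

Each hydrogen changes partner within its own element: H6 passes from carbon C6 to carbon C5, and H4 passes from oxygen O4 to oxygen O8. C6-O4 rises to a double bond, and C5-O8 drops to a single bond. The bromine, the ring, the methyl group and the trifluoromethyl group stand outside the list of changing bonds.

On the right stand para-bromobenzaldehyde, whose C6 keeps one hydrogen and has a double bond to O4, and a secondary alcohol with the new bonds H6-C5 and H4-O8, drawn with one defined configuration at C5.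

Gas phase, electronic energies, barriers from the separated molecules; the geometries come from B3LYP-D3(BJ)/def2-SVP. 14.3 kcal/mol at B3LYP-D3(BJ)/def2-SVP, 24.7 kcal/mol at ωB97M-V/def2-TZVP: this step's barrier moves by +10.4 kcal/mol between the two. Among the 51 steps of its class computed alike the median move is +9.0 kcal/mol; between +8.6 kcal/mol and +10.0 kcal/mol lie eight of ten: this step lies over the upper end of that span. A next step of this class computed alike: its barrier at B3LYP-D3(BJ)/def2-SVP plus the class's median, give or take 1.0 kcal/mol, is what to expect at ωB97M-V/def2-TZVP: it held in eight of ten or more of these steps. This step's own sum, 23.3 kcal/mol, misses its barrier at ωB97M-V/def2-TZVP by 1.4 kcal/mol: more than the allowance; with nothing added the two barriers lie 10.4 kcal/mol apart; this step is one of the 51 steps counted.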